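Question: how high is the barrier of the cycloaddition `C=C[C:9]([CH:2]=[CH2:7])=[O:1].C1C[CH:5]=[CH:4]O1>>C=C[C:9]1=[CH:2][CH2:7][C@H:4]2OCC[C@H:5]2[O:1]1`, and what does that number depend on?

Start from the drawn structures. In `C=C[C:9]([CH:2]=[CH2:7])=[O:1]` the carbonyl carbon C9 bears the oxygen O1 and two vinyl groups. One of these, C2 and C7, takes part, and the other stays a substituent on C9. In `C1C[CH:5]=[CH:4]O1` the double bond C4-C5 lies in a five-membered ring, and C4 is the carbon bonded to the ring oxygen. C7-C4 forms and O1-C5 forms. C2-C9 rises to a double bond, while C7-C2, C9-O1 and C4-C5 each drop to a single bond. The product `C=CC1=CC[C@H]2OCC[C@H]2O1` holds a new six-membered ring joined to the five-membered one. At the transition state the reacting atoms form a ring of six atoms, and its shape is exo.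

The forecaster reasoned that both new bonds would close in one asynchronous event between an enone and a cyclic enol ether, with no great cost expected for the exo arrangement. The reaction was expected to release energy, since the forecaster thought of two sigma bonds replacing two pi bonds. It reasoned that an oxygen-rich linkage and the conjugated spare vinyl group should help the product, and that the lost carbonyl group should take some of this back.

For the energies, the level is ωB97M-V/def2-TZVP//B3LYP-D3(BJ)/def2-SVP in the gas phase and the energies are given in electronic energy, unless something else is named; a barrier is counted from the separated molecules. The saddle point then stands at a barrier in electronic energy above the separated molecules at ωB97M-V/def2-TZVP//B3LYP-D3(BJ)/def2-SVP in the gas phase that comes to 24.0 kcal/mol. The blind forecast of 21.0 kcal/mol for the barrier in electronic energy above the separated molecules at ωB97M-V/def2-TZVP//B3LYP-D3(BJ)/def2-SVP in the gas phase lies 3.0 kcal/mol under the calculated value. Across the step the calculation finds a -32.1 kcal/mol reaction energy in electronic energy between the separate, relaxed molecules of the two sides at ωB97M-V/def2-TZVP//B3LYP-D3(BJ)/def2-SVP in the gas phase. On this second quantity, the blind forecast of -25.0 kcal/mol for the reaction energy in electronic energy between the separate, relaxed molecules of the two sides at ωB97M-V/def2-TZVP//B3LYP-D3(BJ)/def2-SVP in the gas phase lies 7.1 kcal/mol over the calculated value.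

Now the starting point of the count. The two partners form a complex, and the same saddle point then shows a barrier in electronic energy above the complex of the two partners at ωB97M-V/def2-TZVP//B3LYP-D3(BJ)/def2-SVP in the gas phase that comes to 29.6 kcal/mol. At the level of the geometry, counted from the complex of the two partners the barrier in electronic energy at B3LYP-D3(BJ)/def2-SVP in the gas phase is 7.9 kcal/mol higher than counted from the separated molecules. One caution: in a basis of this size each partner borrows the other's basis functions once the two are close, which lowers the complex and the transition state by a few kcal/mol against the separated molecules (basis-set superposition).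

Next the level of theory: with the saddle point and the minima on both sides kept as optimised at B3LYP-D3(BJ)/def2-SVP, the barrier in electronic energy above the separated molecules in the gas phase comes to 16.3 kcal/mol at B3LYP-D3(BJ)/def2-SVP, 23.0 kcal/mol at M06-2X/def2-TZVP, 17.3 kcal/mol at PBE0-D3(BJ)/def2-TZVP, 23.8 kcal/mol at ωB97X-D/6-311+G(d,p) and 24.0 kcal/mol at ωB97M-V/def2-TZVP. Against the geometry's own level, going from B3LYP-D3(BJ)/def2-SVP to M06-2X/def2-TZVP//B3LYP-D3(BJ)/def2-SVP, in electronic energy in the gas phase, raises the barrier, counted from the separated molecules, by 6.6 kcal/mol. Likewise, going from B3LYP-D3(BJ)/def2-SVP to ωB97X-D/6-311+G(d,p)//B3LYP-D3(BJ)/def2-SVP, in electronic energy in the gas phase, raises the barrier, counted from the separated molecules, by 7.4 kcal/mol. For the remaining functional, going from B3LYP-D3(BJ)/def2-SVP to PBE0-D3(BJ)/def2-TZVP//B3LYP-D3(BJ)/def2-SVP, in electronic energy in the gas phase, moves the barrier, counted from the separated molecules, by 1.0 kcal/mol, which counts as about the same.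

The medium comes at the end. In the computed continuum models, going from the gas phase to a conductor-like polarizable continuum model of acetonitrile at B3LYP-D3(BJ)/def2-SVP, in electronic energy, raises the barrier, counted from the separated molecules, by 1.6 kcal/mol, and going from the gas phase to the SMD (solvation model based on density) continuum model of acetonitrile at B3LYP-D3(BJ)/def2-SVP, in electronic energy, raises the barrier, counted from the separated molecules, by 1.2 kcal/mol. For the other solvent, going from the gas phase to a conductor-like polarizable continuum model of toluene at B3LYP-D3(BJ)/def2-SVP, in electronic energy, moves the barrier, counted from the separated molecules, by 0.9 kcal/mol, which counts as about the same.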